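The trimethylsiloxy member: `C[Si](C)(C)O[C:4]1=[CH:2][CH:5]=[CH:9][CH2:3][S:6]1>>C[Si](C)(C)O[C:4](/[CH:2]=[CH:5]\[CH:9]=[CH2:3])=[S:6]`

The methoxycarbonyl member: `COC(=O)[C:4]1=[CH:2][CH:5]=[CH:9][CH2:3][S:6]1>>COC(=O)[C:4](/[CH:2]=[CH:5]\[CH:9]=[CH2:3])=[S:6]`

One class holds both reactions shown: taken from left to right as drawn, either one is a six-electron ring opening of a 2H-thiopyran, in which the bond from sulfur to the saturated ring carbon breaks, to an open-chain thiocarbonyl compound with a cis middle double bond.

Same in both members: the left-hand side is a six-membered ring with one sulfur atom in it, and the right-hand side is an open chain built from the same atoms. Note to self, going round the ring from sulfur: S6, C3, C9, C5, C2, C4, and back to S6. On the left, C2-C4 and C9-C5 are the double bonds, and C3 is the saturated ring carbon. Bond changes, told once for both: S6-C3 breaks, and the ring is gone. S6-C4, C3-C9 and C5-C2 each rise to a double bond, while C9-C5 and C2-C4 each drop to a single bond. That leaves C3 as the methylene end of the chain and C4 as the thiocarbonyl carbon. The one group changed: the trimethylsiloxy member has the trimethylsiloxy group, bonded through its oxygen, and the methoxycarbonyl member has the methoxycarbonyl group, bonded through its carbonyl carbon. On each side this group sits directly on C4, an atom whose bonds change, next to S6 and C2.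

Lower means further towards the negative; at 1.0 kcal/mol or less apart, two reaction energies are too close to call; what is compared throughout is the reaction energy at B3LYP-D3(BJ)/def2-SVP in the gas phase; both reaction energies are defined alike: the difference between the reactant and the product, each at its lowest located minimum, with the left-hand side subtracted; structures are not part of the comparison: reactants and products are those of B3LYP-D3(BJ)/def2-SVP, and so are the harmonic frequencies; each free energy is that of ideal gases at 1 atm and 298.15 K. For the reaction energy in electronic energy the calculation returns 1.3 kcal/mol for the trimethylsiloxy member and 19.2 kcal/mol for the methoxycarbonyl member; the difference comes to 17.9 kcal/mol, and the lower value belongs to the trimethylsiloxy member. Taken in free energy, the reaction energy is 0.0 kcal/mol in the trimethylsiloxy member's case and 16.5 kcal/mol in the methoxycarbonyl member's: the trimethylsiloxy member is lower in reaction energy by 16.5 kcal/mol. The methoxycarbonyl member's reaction energy less the trimethylsiloxy member's equals the energy of an exchange on paper, in which the methoxycarbonyl member's reaction runs forwards and the trimethylsiloxy member's backwards. The trimethylsiloxy member's reaction energy shifts by -1.3 kcal/mol between electronic energy and free energy; the methoxycarbonyl member's shifts by -2.7 kcal/mol: the difference goes from +17.9 kcal/mol to +16.5 kcal/mol, a change of 1.4 kcal/mol. From 205 reactions of this class 222 pairs were formed and counted: by size, reaction energies shift by 2.8 kcal/mol in the median and differences change by 0.3 kcal/mol; eight in ten differences change by no more than 0.6 kcal/mol; for the 181 pairs that can be ranked in electronic energy, the ranking in free energy is the same in 171, reversed in none and too close to call in 10; this pair was itself counted. In the case of one more pair from this class, estimate the difference in free energy by the one in electronic energy; eight times out of ten the two lie within 0.6 kcal/mol; the lower member stays the lower in 171 of 181 pairs that can be ranked; one reaction energy alone shifts by 2.8 kcal/mol in the median, at least double the 0.3 kcal/mol of a difference; the counts compare one setting with the other and give no verdict on the harmonic treatment. Carried over unchanged, this pair's difference would be off by 1.4 kcal/mol, outside the 0.6 kcal/mol allowed; in electronic energy as in free energy, the lower reaction energy belongs to the trimethylsiloxy member.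

How often such an estimate holds was counted on some computed cases of the class; for further cases it may hold less often.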